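`[CH:5]#[N+:8][NH-:1].COC(=O)c1ccc([C:2]#[CH:6])cc1>>COC(=O)c1ccc(-[c:2]2[nH:1][n:8][cH:5][cH:6]2)cc1`

`[CH:5]#[N+:8][NH-:1].Fc1c(F)c(F)c([C:2]#[CH:6])c(F)c1F>>Fc1c(F)c(F)c(-[c:2]2[nH:1][n:8][cH:5][cH:6]2)c(F)c1F`

The pair shown is made of two reactions of a single class: each time, from left to right as drawn, a 1,3-dipolar cycloaddition of a nitrile imine to an alkyne.

The single change between the two structures lies on C2: the 4-(methoxycarbonyl)phenyl member carries a 4-(methoxycarbonyl)phenyl group there, and the pentafluorophenyl member carries a pentafluorophenyl group. The left-hand side of each reaction holds two separate molecules. One is the nitrile imine, a chain of C5, N8 and N1 with a triple bond between C5 and N8, a formal positive charge on N8 and a formal negative charge on N1. The other is an alkyne with its triple bond between C2 and C6. The right-hand side of each reaction holds one molecule, a five-membered ring of C2, N1, N8, C5 and C6 with no formal charges. Two new bonds on that side join the two molecules of the left-hand side: C5-C6 and N1-C2. The triple bonds between C5 and N8 and between C6 and C2 are gone, and both atom pairs remain bonded in the ring. The changed group stands directly on C2, an atom whose bonds change, on both sides of each reaction: on the left it is the substituent of the alkyne, and on the right the substituent of the ring atom bonded to N1 and C6. One carbon of its benzene ring makes that attachment. The methoxycarbonyl unit of the one group and the five fluorine atoms of the other stand on the remaining positions of that benzene ring, away from the atoms whose bonds change.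

Both reaction energies are defined alike: the difference between the separate, relaxed molecules of the two sides, with the left-hand side subtracted; lower means further towards the negative; at 1.0 kcal/mol or less apart, two reaction energies are too close to call; the four reaction energies are computed at B3LYP-D3(BJ)/def2-SVP for the gas phase; the same structures, optimised at B3LYP-D3(BJ)/def2-SVP, are used for both kinds of energy, and the harmonic frequencies come from that level; in the free energies the temperature is 298.15 K and each molecule is an ideal gas at 1 atm; where two molecules become one, the free motion of two is traded for vibration in one, and the entropy so lost puts the reaction energy in free energy above the electronic one.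

The 4-(methoxycarbonyl)phenyl member's reaction energy in electronic energy amounts to -110.7 kcal/mol, the pentafluorophenyl member's to -112.6 kcal/mol: a difference of 1.9 kcal/mol, and the pentafluorophenyl member lies lower.

The 4-(methoxycarbonyl)phenyl member has a reaction energy of -91.1 kcal/mol in free energy, the pentafluorophenyl member one of -93.7 kcal/mol; the two differ by 2.6 kcal/mol, with the pentafluorophenyl member the lower.

Run the pentafluorophenyl member's reaction forwards and the 4-(methoxycarbonyl)phenyl member's backwards, on paper: the energy of that exchange is the pentafluorophenyl member's reaction energy less the 4-(methoxycarbonyl)phenyl member's.

Between electronic energy and free energy the shifts in reaction energy are +19.6 kcal/mol for the 4-(methoxycarbonyl)phenyl member, +18.9 kcal/mol for the pentafluorophenyl member; with its sign, the difference is -1.9 kcal/mol before and -2.6 kcal/mol after the change, 0.7 kcal/mol apart.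

For 190 counted pairs from 199 reactions of the class, by size, reaction energies shift by 19.4 kcal/mol in the median and differences change by 0.5 kcal/mol; eight in ten differences change by no more than 1.0 kcal/mol; 136 pairs can be ranked in electronic energy, and in free energy the ranking is unchanged in 130, reversed in 1 and lost, as too close, in 5; this pair was itself counted for the class.

For one more pair from the class, take the difference in free energy to be its value in electronic energy: within 1.0 kcal/mol of that value eight times out of ten; the ranking is kept in 130 of 136 ranked pairs; for a single reaction energy the median shift is 19.4 kcal/mol: at least twice a difference's 0.5 kcal/mol; what is measured is the change of the kind of energy, not the error of the harmonic treatment.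

The rule, applied to this pair, misses by 0.7 kcal/mol, within the 1.0 kcal/mol allowed; in electronic energy as in free energy, the lower reaction energy belongs to the pentafluorophenyl member.

How often such an estimate holds was counted on some computed cases of the class; for further cases it may hold less often.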